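Which bonds, named by their atom labels, are made and broken in `C[N-:5][N+:1]#[C:4]C(F)(F)F.CO[CH:2]=[CH2:7]>>CO[C@@H:2]1[C:4](C(F)(F)F)=[N:1][N:5](C)[CH2:7]1`?

The step drawn here, read from left to right, is a 1,3-dipolar cycloaddition of a nitrile imine to an alkene.

C4-C2 and N5-C7 are the two new bonds. No atom leaves its partner, and what gives way lies within two multiple bonds: C4-N1 goes from a triple to a double bond, and C2-C7 drops to a single bond. The nitrile imine `C[N-:5][N+:1]#[C:4]C(F)(F)F` is a chain of C4, N1 and N5. C4 carries a trifluoromethyl group, N1 bears the formal positive charge, and N5 bears the formal negative charge and a methyl group. In the alkene `CO[CH:2]=[CH2:7]`, C2 carries a methoxy group and one hydrogen, and C7 is the methylene end. The new bonds join the carbon with the trifluoromethyl group to the carbon with the methoxy group, and the methylated nitrogen to the methylene end. The product `CO[C@@H:2]1[C:4](C(F)(F)F)=[N:1][N:5](C)[CH2:7]1` is a five-membered ring of C2, C4, N1, N5 and C7. It has no formal charges, and C2 is a stereocentre as drawn.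

All barriers rest on electronic energies from B3LYP-D3(BJ)/def2-SVP; every barrier is taken from the separated molecules; nothing was optimised in a solvent model: the gas-phase geometries are kept, and the energy in such a model is computed on them as they are. This step's barrier stands at 4.6 kcal/mol in the gas phase and at 5.8 kcal/mol in a conductor-like polarizable continuum model of toluene; the shift with the change of medium is +1.2 kcal/mol. Among the steps counted for the class, 217 in all, the same change of medium shifts the barrier by +1.2 kcal/mol in the median, and by +0.8 kcal/mol to +1.7 kcal/mol in eight of ten; this step belongs to those counted and lies within that span. When a further step of the class is taken up, the estimate of the barrier in the conductor-like model of toluene is the value in the gas phase plus 1.2 kcal/mol; that estimate has a margin of 0.5 kcal/mol (so far does the span reach from its median); the margin is as wide as the shift scatters in the class and says nothing of a model's accuracy. Put to this step, the rule gives 4.6 kcal/mol plus 1.2 kcal/mol, or 5.8 kcal/mol: to the tenth the barrier computed in the conductor-like model of toluene; without the 1.2 kcal/mol of the rule the gap is 1.2 kcal/mol.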